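Student: How do I read the barrier of this step, and what can I carry over to another step like it?

Tutor: Read the groups off the drawing, `C[CH:1](O)[CH:5](O)[OH:3]>>O[CH:5]=[O:3].C[CH2:1]O`: C5 carries a hydrogen and two hydroxyl groups, and its neighbour C1 carries a hydrogen, a hydroxyl group and a methyl group. Sorted by what happens to the bonds, this step stands with steps that start from one molecule, from two public data sets, recomputed at one level, in which likewise a carbon-hydrogen bond forms, a carbon-carbon bond breaks, a hydrogen-oxygen bond breaks and a carbon-oxygen single bond becomes a double bond. In the steps of one class the same bonds change and the same ones share an atom; the members have at most 10 non-hydrogen atoms. Now the step itself, atom by atom. The reactant is propane-1,1,2-triol, and O3 and H3 are the oxygen and hydrogen of one of the two hydroxyl groups on C5. Two bonds break: C5-C1, which joins the two reacting carbons, and O3-H3 within that hydroxyl group. One bond forms, C1-H3, between the hydrogen of that group and the carbon that carries the methyl group. C5-O3 rises to a double bond. At the saddle point, C1, C5, O3 and H3 form a ring of four atoms. Two molecules result. One is formic acid, `[O:3]=[CH:5]O`, in which C5 now bears a double bond to O3 along with its remaining hydroxyl group and its hydrogen. The other is ethanol, `C[CH2:1]O`, in which C1 now bears the former H3 in place of C5. Both barriers count from the minimum at the reactant end of the path, at B3LYP-D3(BJ)/def2-SVP in the gas phase, with geometries and harmonic frequencies of that level; in this class one molecule passes through the saddle point. A barrier with zero-point energy is the electronic barrier plus the change in the energy that vibrations retain at absolute zero. A correction of -5.1 kcal/mol leads from this step's barrier of 83.4 kcal/mol in electronic energy to 78.3 kcal/mol with zero-point energy. 191 steps of the class are counted: their median correction is -4.9 kcal/mol, and four of five run from -5.7 kcal/mol to -3.9 kcal/mol; this step's correction lies inside that range. To estimate a further step of this class, take 4.9 kcal/mol off its electronic barrier and expect to be within 1.0 kcal/mol, as for at least four in five counted steps. Here: 78.5 kcal/mol with the median correction, 78.3 kcal/mol by the calculation: 0.2 kcal/mol apart, inside the margin.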